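`N#C[C@@:5]12[CH:4]=[CH:9][C@@H:1]([CH2:3][CH2:10]1)[C:8]([N+](=O)[O-])=[C:7]2C(F)(F)F>>N#C[c:5]1[cH:4][cH:9][cH:1][c:8]([N+](=O)[O-])[c:7]1C(F)(F)F.[CH2:3]=[CH2:10]`

`C[C@:5]12[CH:4]=[CH:9][C@H:1]([CH2:3][CH2:10]1)[C:8]([N+](=O)[O-])=[C:7]2C(F)(F)F>>C[c:5]1[cH:4][cH:9][cH:1][c:8]([N+](=O)[O-])[c:7]1C(F)(F)F.[CH2:3]=[CH2:10]`

Each of the two reactions drawn here, read from left to right, is a retro-Diels-Alder loss of an alkene from a bicyclooctadiene to an arene.

The two reactants differ at one position: C5 carries a cyano group in the cyano member and a methyl group in the methyl member. Every other atom of the drawing is common to both. Each reactant is bicyclic, with the bridgeheads C5 and C1 linked by three two-carbon bridges. The bridge of C4 and C9 holds a double bond, with hydrogen on both carbons. The bridge of C8 and C7 holds the second double bond, with a nitro group on C8 and a trifluoromethyl group on C7. The bridge of C3 and C10 is saturated and consists of two methylene units. In both members two bonds break, C5-C10 and C1-C3, each joining a bridgehead to the saturated bridge. C3-C10 rises to a double bond, and these two carbons leave as ethene. C5-C4, C5-C7, C9-C1 and C1-C8 gain double-bond character, and C5, C4, C9, C1, C8 and C7 remain as the ring of the arene. That product ring has six members. The changed group stands directly on C5, an atom of the breaking bond C5-C10. In the arene, the cyano group or the methyl group on C5 has the trifluoromethyl group on C7 as its neighbour, and the nitro group stays on C8.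

No lower barrier is named where the two lie within 1.0 kcal/mol; a barrier means, for both members, the height above the reactant at its lowest located minimum; the barriers are given in electronic energy, in the gas phase; the geometries come from B3LYP-D3(BJ)/def2-SVP for both levels.

At B3LYP/def2-SVP, the cyano member has a barrier of 27.9 kcal/mol and the methyl member one of 29.8 kcal/mol; the cyano member's is the lower by 1.9 kcal/mol.

The barriers at B3LYP-D3(BJ)/def2-SVP are 26.7 kcal/mol for the cyano member and 28.5 kcal/mol for the methyl member; the gap is 1.8 kcal/mol, and the lower barrier is the cyano member's.

The change from B3LYP/def2-SVP to B3LYP-D3(BJ)/def2-SVP moves the cyano member's barrier by -1.2 kcal/mol and the methyl member's by -1.3 kcal/mol; the gap, the methyl member's barrier less the cyano member's, goes from +1.9 kcal/mol to +1.8 kcal/mol: a move of 0.1 kcal/mol.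

Taking the counted pairs of the class together, 101 pairs of 106 reactions, barriers move by 1.1 kcal/mol in the median, gaps by 0.1 kcal/mol, each taken without its sign; in eight of ten pairs the gap moves by 0.2 kcal/mol at most; of the 44 pairs whose gap is called at B3LYP/def2-SVP, the order at B3LYP-D3(BJ)/def2-SVP is the same in 43, the reverse in none and too close to call in 1; this pair is among those counted.

Turning to a further pair of the class, the gap at B3LYP-D3(BJ)/def2-SVP is estimated as the gap at B3LYP/def2-SVP, plus or minus 0.2 kcal/mol in eight cases of ten; a barrier by itself moves by 1.1 kcal/mol in the median, at least twice as far as a gap (0.1 kcal/mol); these numbers are on the change of level alone, not on how true either level is.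

With 0.1 kcal/mol, the move of this pair's gap lies within the allowance of 0.2 kcal/mol; the cyano member has the lower barrier at B3LYP/def2-SVP and at B3LYP-D3(BJ)/def2-SVP alike: the order holds.

How often such an estimate holds was counted on some computed cases of the class; for further cases it may hold less often.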